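`C/[C:6](=[N:5]\c1ccc(Cl)cc1)[O:1][c:8]1ccccc1`

A methyl group on C6, a plain phenyl ring on O1, a chlorine-bearing phenyl ring on N5: that is what you can read off around the reacting atoms in this reaction as drawn, `C/[C:6](=[N:5]\c1ccc(Cl)cc1)[O:1][c:8]1ccccc1>>C[C:6]([N:5](c1ccc(Cl)cc1)[c:8]1ccccc1)=[O:1]`. As drawn, from left to right, this step is a Chapman rearrangement.

What is the molecule on the left? Its centre is C6, a carbon with three neighbours: the methyl group, O1 through a single bond and N5 through a double bond. Both of the other reacting heteroatoms carry an aryl ring, and you can tell the two rings apart. O1 holds the plain phenyl ring through C8, one of that ring's carbons. N5 holds the other ring, which has its chlorine para to the nitrogen. That chlorine stands on no reacting atom, but the methyl group stands on one, C6. The molecule has no formal charge, and neither O1 nor N5 carries a hydrogen. There is one molecule on each side of the arrow, so nothing enters and nothing leaves: you are looking at two isomers.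

Where are the changes? Four bonds change, and they join just four atoms: C6, N5, O1 and C8. Which atom changes its partner? C8, a ring carbon bonded to oxygen on the left and to nitrogen on the right. C8-O1 breaks, and C8-N5 is the new bond. And at C6? It keeps the same three neighbours. O1-C6 rises to a double bond, which leaves O1 as the carbonyl oxygen of an amide. C6-N5 drops to a single bond, and N5 now bears three carbons: C6 and two aryl rings.

Gas phase, electronic energies, barriers from the reactant at its lowest located minimum; the geometries come from B3LYP-D3(BJ)/def2-SVP. This step's barrier reads 46.3 kcal/mol at M06-2X/def2-TZVP and 43.3 kcal/mol at ωB97M-V/def2-TZVP, a move by -3.0 kcal/mol. The 102 steps of its class computed alike show -3.0 kcal/mol in the median for that change, eight of ten between -3.7 kcal/mol and -2.7 kcal/mol: this step lies inside that span. Add the class's median to a barrier at M06-2X/def2-TZVP: in eight of ten or more of these steps the sum lay within 0.7 kcal/mol of the barrier at ωB97M-V/def2-TZVP; on a next step of the class allow for as much. For this step too the sum came within the allowance: 43.3 kcal/mol, 0.0 kcal/mol from its barrier at ωB97M-V/def2-TZVP.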